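A hydrogen hops one carbon over on a five-membered ring. That is what the forecaster thought on first seeing `c1[cH:5][cH:9][n:1][nH:7]1` beside `C1=[C+:5][CH2:9][N-:1][NH:7]1`. I follow the same route and read the drawing myself.

The ring has five atoms. N1 and N7 are neighbours. C9 is bonded to N1 and to C5. H5 starts on C5. In the product the former H5 sits on C9, which then carries two hydrogens. C5 is drawn with a formal positive charge and N1 with a formal negative charge. So C5-H5 breaks and C9-H5 forms. The reacting atoms C5, H5 and C9 make a ring of three atoms at the transition state.

Now the forecast. The forecaster reasoned that the hydrogen would bridge both carbons in a three-centre arrangement. It reasoned that such a bridge should be costly, since the hydrogen would have only one orbital to share between two carbons. The forecaster argued that the rigid ring would hold the two carbons at a fixed distance, so that the geometry could not relax around the bridge. It expected further cost from the broken delocalised system and from separated charges with nothing around them to help. On that chain of thought the forecaster expected a very large barrier.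

For the look of the saddle point, the forecaster assumed that the product would lie high above the reactant. It concluded that the transition state should therefore come late. The forecaster pictured the breaking bond as already stretched and expected the forming bond to be the shorter of the two.

I turn to the calculation, geometry before energy. H5 sets out from C5-H5 at 1.09 Å at the reactant end of the path. The calculation gives lengths of 1.17 Å for C9-H5 and 1.56 Å for C5-H5 at the transition state. At the other side I find C9-H5 at 1.11 Å at the product end of the path.

Next I ask how far the bonding has moved. A word on terms: by bond order is meant the Wiberg bond order in the IAO basis, by charge the IAO charge. The calculation gives a C9-H5 bond order of 0.66 at the transition state and a C5-H5 bond order of 0.21. Counted as progress, the two forming and breaking bonds have made 77% of their change in bond order on average. The two ring bonds to N1 also respond: the calculation gives a C9-N1 bond order of 1.17 and an N7-N1 bond order of 1.41.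

What does the saddle point's own motion look like? The calculation gives a single imaginary frequency of 694i cm-1. Within that mode, C5-H5 makes up 93% of the stretching of the two forming and breaking bonds in the imaginary mode.

What about charge on the moving hydrogen? The calculation puts 0.15 e on H5 at the reactant end of the path and then 0.26 e on H5 at the transition state.

Now the energy. The convention comes before the number: unless something else is named, an energy here is an electronic energy at B3LYP-D3(BJ)/def2-SVP in the gas phase, and a barrier is counted from the minimum at the reactant end of the path. The calculation gives an 88.0 kcal/mol barrier in electronic energy above the minimum at the reactant end of the path at B3LYP-D3(BJ)/def2-SVP in the gas phase. I check other functionals as well: on this one geometry the barrier in electronic energy above the minimum at the reactant end of the path in the gas phase comes to 87.6 kcal/mol at M06-2X/def2-TZVP, 85.8 kcal/mol at ωB97M-V/def2-TZVP and 88.0 kcal/mol at B3LYP-D3(BJ)/def2-SVP. Across the whole step the calculation gives a reaction energy of 83.7 kcal/mol in electronic energy between the minima at the two ends of the path at B3LYP-D3(BJ)/def2-SVP in the gas phase.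

I go through the guesses one at a time. On the height of the climb: the blind forecast of 70.0 kcal/mol for the barrier in electronic energy above the minimum at the reactant end of the path at B3LYP-D3(BJ)/def2-SVP in the gas phase came out 18.0 kcal/mol too low. On where the saddle point lies along the path: the blind forecast that the transition state would be late holds: the transition state is late. On the forming bond: the blind forecast of 1.30 Å for C9-H5 at the transition state came out 0.13 Å too long, which counts as a hit. On the breaking bond: the forecast of 1.40 Å for C5-H5 came out 0.16 Å too short.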